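A first look at `FC(F)(F)[C:8](=[N+:1]=[N-:4])/[CH:7]=[N:3]/c1ccccc1Cl>>FC(F)(F)[c:8]1[n:1][n:4][n:3](-c2ccccc2Cl)[cH:7]1` falls on the terminal nitrogen of the diazo group and on the imine nitrogen, the pair of atoms that the drawing joins. As drawn, from left to right, this step is a ring closure of an alpha-diazoimine to a 1,2,3-triazole. In the labels, the terminal nitrogen is N4 and the imine nitrogen is N3. The chain runs from C8, which bears the trifluoromethyl group and the diazo unit, to C7, which bears one hydrogen and the double bond to N3. The ortho-chlorophenyl group stands on N3. In the open chain, N3-C7 is drawn as a double bond and C7-C8 as a single bond. N3-N4 is the one bond drawn as new, and no bond is drawn as breaking. The product has a five-membered ring that keeps both substituents.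

From the structures alone, the forecaster pictured the electrons of the linear diazo unit and of the carbon-nitrogen double bond moving into the ring. It reasoned that the lone pair on N3 would point toward N4 once the chain folded. No inversion at nitrogen should be needed. The closing motion should then be mainly the N1-N4 arm swinging onto N3, along with a slight pyramidalization. The forecaster thought that the trifluoromethyl group would raise the barrier by stabilizing the diazo carbon. A further cost was expected from the rotation of an extended lowest conformer into the folded one. The forecaster concluded that a strongly downhill closure should pass through an early transition state. At that point N3-N4 should still be long, and the diazo unit should only be starting to bend. The forecaster guessed one value for the barrier and one for the N3-N4 distance; it also guessed that the transition state would be early.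

Now the calculation. Throughout, energies are given in electronic energy at ωB97M-V/def2-TZVP//B3LYP-D3(BJ)/def2-SVP in the gas phase and a barrier is counted from the reactant at its lowest located minimum, unless something else is named. The overall balance of the step is a reaction energy that comes to -23.4 kcal/mol between the reactant and the product, each at its lowest located minimum, in electronic energy at ωB97M-V/def2-TZVP//B3LYP-D3(BJ)/def2-SVP in the gas phase.

The barrier comes next, and with it the question of how far a surrounding medium moves it. Going from the gas phase to the SMD (solvation model based on density) continuum model of acetonitrile at B3LYP-D3(BJ)/def2-SVP, in electronic energy, moves the barrier, counted from the reactant at its lowest located minimum, by 0.2 kcal/mol: the two values count as about the same. Going from the gas phase to the SMD (solvation model based on density) continuum model of toluene at B3LYP-D3(BJ)/def2-SVP, in electronic energy, moves the barrier, counted from the reactant at its lowest located minimum, by 0.2 kcal/mol: the two values count as about the same. As for the height itself, on the geometries optimised at B3LYP-D3(BJ)/def2-SVP, the saddle point's and those of the minima on both sides, the barrier in electronic energy above the reactant at its lowest located minimum in the gas phase comes to 5.2 kcal/mol at B3LYP-D3(BJ)/def2-SVP, 5.3 kcal/mol at B3LYP-D3(BJ)/6-31G(d), 5.7 kcal/mol at PBE0-D3(BJ)/def2-SVP, 7.1 kcal/mol at ωB97X-D/def2-SVP and 8.3 kcal/mol at ωB97M-V/def2-TZVP. The blind forecast of 13.0 kcal/mol for the barrier in electronic energy above the reactant at its lowest located minimum at ωB97M-V/def2-TZVP//B3LYP-D3(BJ)/def2-SVP in the gas phase was 4.7 kcal/mol too high.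

The geometry of the step turns on the new bond. For this bond, the optimised path has N3-N4 at 1.36 Å at the product end of the path and N3-N4 at 2.37 Å at the transition state. The forecast of 2.10 Å for N3-N4 was 0.27 Å too short.

The electronic structure along the path is the last question. Here, charges are IAO charges and bond orders are Wiberg bond orders in the IAO basis, at B3LYP-D3(BJ)/def2-SVP. For the imine nitrogen, the path has -0.29 e on N3 at the reactant end of the path and -0.26 e on N3 at the transition state. For the terminal nitrogen, it has -0.02 e on N4 at the reactant end of the path and -0.01 e on N4 at the transition state. The saddle point carries an N3-N4 bond order of 0.26, a C7-C8 bond order of 1.18 and an N3-C7 bond order of 1.69. Beside these stands an N1-N4 bond order of 2.28. On the scale of the whole path, N3-N4 stands at 17% of its change in bond order. The blind forecast that the transition state would be early holds: the saddle point is early.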